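`CC[N-:8]/[N+:2](C)=[N:1]/C.C1C[CH:7]=[CH:5]O1`

Start with what sits on the reacting atoms. The nitrogen partner is a chain of three nitrogens. N8 carries an ethyl group and the formal negative charge, N2 in the middle carries a methyl group and the formal positive charge, and N1 at the far end carries a methyl group and is double-bonded to N2. The alkene partner is a five-membered ring with one oxygen in it. C5 of the double bond is joined directly to that ring oxygen, while C7 is joined to a ring methylene group, and each of the two alkene carbons has one hydrogen. The reaction as drawn is `CC[N-:8]/[N+:2](C)=[N:1]/C.C1C[CH:7]=[CH:5]O1>>CC[N:8]1[N:2](C)[N:1](C)[C@@H:7]2CCO[C@H:5]12`.

The step drawn here, read from left to right, is a 1,3-dipolar cycloaddition of an azimine to an alkene.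

Reading across the arrow, the methyl-bearing end N1 is bonded to C7 on the right, and the ethyl-bearing end N8 is bonded to C5, the carbon that holds the ring oxygen. So two bonds form, N1-C7 and N8-C5. C7-C5 drops to a single bond, and N1-N2 drops to a single bond too. On the right-hand side a new ring of five atoms, three nitrogens and two carbons, shares one edge with the oxygen ring, and all three nitrogens are neutral. The path followed here is the exo one.

Now for the calculation. Unless the sentence names something else, read every energy as electronic energy at B3LYP-D3(BJ)/def2-SVP in the gas phase and every barrier as measured from the complex of the two partners. The bond orders are of Wiberg's kind, in the IAO basis.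

Look at N1 and C7, and at N8 and C5: 3% into the stretch of the path in which the bonds change, the electronic energy at B3LYP-D3(BJ)/def2-SVP in the gas phase stands at 12.0 kcal/mol above the complex of the two partners; N1-C7 is 2.57 Å long (bond order 0.06), N8-C5 is 2.70 Å long (0.06).

Where on the path does the transition state lie? The transition state is reached at 44% of the stretch of the path in which the bonds change.

How high is it? The calculation finds a barrier of 22.2 kcal/mol at B3LYP-D3(BJ)/def2-SVP in the gas phase, in electronic energy, above the complex of the two partners. Beside it stands a barrier of 26.5 kcal/mol at ωB97M-V/def2-TZVP//B3LYP-D3(BJ)/def2-SVP in the gas phase, in electronic energy, above the complex of the two partners.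

Is this transition state early or late? At the transition state the two forming bonds stand, on average, at 37% of their change in bond order; under 40% counts as early and over 60% as late, so it is early; the per cent of the stretch measures something else, the place on the way. The path has a single stage.

Back to the same pairs, N1 with C7 and N8 with C5: 51% into the stretch of the path in which the bonds change, the electronic energy at B3LYP-D3(BJ)/def2-SVP in the gas phase stands at 21.7 kcal/mol above the complex of the two partners; N1-C7 is 2.03 Å long (bond order 0.48), N8-C5 is 2.19 Å long (0.41). The path goes on beyond the point at 51% of that stretch: the energy there is still 46.7 kcal/mol above the minimum at the product end of the path. The step as a whole comes to a -25.0 kcal/mol reaction energy at B3LYP-D3(BJ)/def2-SVP in the gas phase, in electronic energy, between the minima at the two ends of the path.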